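`C[B:6](C)[C@H:8]1[CH:1]=[CH:3][CH:7]=[C:9]1Br>>C[B:6](C)[C@@H:1]1[CH:8]=[C:9](Br)[CH:7]=[CH:3]1`

`C[B:6](C)[C@H:8]1[CH:1]=[CH:3][CH:7]=[C:9]1C1CC1>>C[B:6](C)[C@@H:1]1[CH:8]=[C:9](C2CC2)[CH:7]=[CH:3]1`

As drawn, from left to right, either reaction is a [1,5]-sigmatropic shift of a boryl group around a cyclopentadiene ring.

The one change between the two structures is the group on C9: a bromine atom in the bromo member, a cyclopropyl ring in the cyclopropyl member, joined to C9 through one of its ring carbons. The rest of the drawing is shared. Each reactant is a five-membered carbon ring, with C8, C1, C3, C7 and C9 in that order around it. C8 is the saturated ring carbon: it carries one hydrogen and a dimethylboryl group, whose boron is B6. The ring's two double bonds lie between C1 and C3 and between C7 and C9. In both members B6-C1 forms and B6-C8 breaks, so the boryl group ends up on C1, a ring neighbour of C8. C8-C9 rises to a double bond, and so does C3-C7, while C1-C3 and C7-C9 each drop to a single bond. The varied group therefore stands next to a reacting atom: C9 is bonded directly to C8, the carbon that loses boron. Each product is again a cyclopentadiene ring, now with C1 as its saturated carbon, holding hydrogen and boron, and with C8 lying between C1 and the group-bearing C9.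

The barriers are given in electronic energy, in the gas phase; the energies at both levels rest on the geometries optimised at B3LYP-D3(BJ)/def2-SVP; two barriers that lie 1.0 kcal/mol or less apart count as too close to call; both members' barriers are counted from the reactant at its lowest located minimum.

At B3LYP-D3(BJ)/def2-SVP the calculation gives 4.7 kcal/mol for the bromo member and 3.6 kcal/mol for the cyclopropyl member; the gap is 1.1 kcal/mol, and the lower barrier is the cyclopropyl member's.

The bromo member's barrier stands at 5.6 kcal/mol and the cyclopropyl member's at 4.3 kcal/mol at B3LYP-D3(BJ)/def2-TZVP: the cyclopropyl member has the lower barrier, by 1.3 kcal/mol.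

Between B3LYP-D3(BJ)/def2-SVP and B3LYP-D3(BJ)/def2-TZVP the two barriers move by +0.9 kcal/mol (the bromo member) and +0.7 kcal/mol (the cyclopropyl member); with its sign, as the cyclopropyl member's barrier less the bromo member's, the gap reads -1.1 kcal/mol and then -1.3 kcal/mol: a move of 0.2 kcal/mol.

Over 71 counted pairs, made of 53 reactions of this class, the sizes of the moves have these medians: 0.8 kcal/mol for a barrier, 0.2 kcal/mol for a gap; for eight of ten gaps the move is 0.5 kcal/mol or less; 45 of the pairs have a gap that is called at B3LYP-D3(BJ)/def2-SVP: at B3LYP-D3(BJ)/def2-TZVP the order is kept in 38 of these, turned round in none and too close to call in 7; this pair is one of those counted.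

As for a further pair of this class, the gap at B3LYP-D3(BJ)/def2-SVP carries over to B3LYP-D3(BJ)/def2-TZVP as it is, within 0.5 kcal/mol in eight cases of ten; a barrier by itself moves by 0.8 kcal/mol in the median, at least twice as far as a gap (0.2 kcal/mol); how true either level is lies outside these numbers.

This pair's own move of the gap, 0.2 kcal/mol, lies within the 0.5 kcal/mol that covers eight cases of ten; and the order stands: the lower barrier is the cyclopropyl member's at B3LYP-D3(BJ)/def2-SVP and at B3LYP-D3(BJ)/def2-TZVP.

How often such an estimate holds was counted on some computed cases of the class; for further cases it may hold less often.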